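`[Au+:2]<-1(<-[C:1](#[C:3]1c1c(c(/C=C2\[O:7]C(=S)N(c3ccccc3)C2=O)ccc1)[OH:4])C)<-[C:5]1N(CCN1c1c(cc(C)cc1C)C)c1c(cc(C)cc1C)C>>[Au:2]([c:3]1[c:1](C)[oH+:4]c2c(/C=C3\[O:7]C(=S)N(c4ccccc4)C3=O)cccc21)<-[C:5]1N(c2c(C)cc(C)cc2C)CCN1c1c(C)cc(C)cc1C`

You asked what this step does, and the walk begins at the phenyl group at the far end of the drawing. That phenyl sits on the nitrogen of a ring holding O7, a thiocarbonyl carbon and a carbonyl carbon. The last carbon of that ring carries an alkene link out to a benzene ring. On the benzene, the carbon beside the link bears the hydroxyl O4-H4, and the carbon after it bears the alkyne C3-C1, with a methyl group on C1. From that alkyne we reach the gold atom Au2. Arrows mark ligand atoms that lend electrons to the metal, and neighbouring carbons with arrows are held side-on as one unit. In the starting complex Au2 holds a dimesityl imidazolidinylidene carbene. By the drawing, C1-O4 forms, and Au2-C1 breaks. The step is the closure of a five-membered ring by a neighbouring heteroatom on a gold-bound alkyne. In the end form, O4 keeps H4 and a new ring joins O4, C1 and C3 to the benzene, with the carbene still on Au2. The complex bears one positive charge overall, and no counterion was included. A neural network potential named OrbMol v2 produced both geometries and energies.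

Now the open questions. How far apart are C1 and O4 as the ring closes? How far has Au2 left C1 by then? What happens to the alkyne and to the angle at C3? Does H4 keep its contact with O7? And what does the climb cost?

C1-O4 is 1.88 Å in the transition state and 1.52 Å in the product form. Au2-C1 goes from 2.24 Å through 2.94 Å at the saddle point to 3.05 Å. C3-C1 runs from 1.23 Å in the reactant form to 1.28 Å in the transition state and to 1.32 Å in the product form. In the reactant form Au2-C3 is 2.21 Å, at the saddle point 2.06 Å, in the product form 2.04 Å. The angle Au2-C3-C1 reads 121° at the saddle, against 75° in the reactant form and 129° in the product form. The angle C5-Au2-C3 is 174° at the transition state and 175° in the product form. Au2-C5 stays at 2.04 Å throughout. The distance H4···O7 is 1.7 Å in the reactant form, 1.7 Å in the transition structure and 1.6 Å in the product form. OrbMol v2 was built to copy ωB97M-V with def2-TZVPD. Turning to the cost, here is the footing for the energies. Counting starts at the starting form, in gas-phase electronic energy; a small network taught on similar steps at ωB97M-V/def2-TZVPD corrected the electronic energies. The closure faces a 15.1 kcal/mol barrier. The barrier comes from one initial conformer. Counted from the start, the final form is 11.8 kcal/mol higher. The new ring then sits behind a return barrier of 3.3 kcal/mol. Zero-point energy is left out of the electronic energies. The earlier and later steps of the cycle were not calculated.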